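`CCOC(=O)C[S:8]C.C1C[CH:1]([Cl:9])C1`

Note to self: read this one off the drawing before touching any energy. Sulfur S8 has two carbon neighbours, a methyl group and a methylene that leads into an ethyl ester. The other molecule is a four-membered carbon ring with one chlorine on it. That chlorine is Cl9, and the ring carbon holding it is C1, which also carries one hydrogen. The reaction as drawn is `CCOC(=O)C[S:8]C.C1C[CH:1]([Cl:9])C1>>CCOC(=O)C[S@@+:8](C)[CH:1]1CCC1.[Cl-:9]`. On the right, S8 carries three carbons and a formal positive charge, and the chlorine stands alone as chloride. The S8-C1 bond forms and the C1-Cl9 bond breaks. The step drawn here, read from left to right, is a bimolecular alkylation of a sulfide by an alkyl halide to a sulfonium salt.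

Now the forecast from the structures. The forecaster reasoned that a secondary ring carbon would be a difficult site. Flattening C1 should be costly, with its ring angle already pressed below the tetrahedral value. The two ring methylenes would also stand in the way of the incoming sulfur. The forecaster thought a dialkyl sulfide a reasonably good nucleophile, but it expected the ester group to dull that somewhat. The forecaster judged chloride only a moderate leaving group. The forecaster expected a barrier above that of a simple methyl substrate.

On the energy of the whole step, the forecaster reasoned that two neutral molecules would become a separated cation and anion. The surrounding medium should help the ions, but charge separation should still cost energy. A secondary ring group on a sulfur that already holds two alkyl groups should add to that cost. The forecaster expected the step to be noticeably uphill.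

So how high is the saddle point? The ground rules come here: the level is ωB97M-V/def2-TZVP//B3LYP-D3(BJ)/ma-def2-SVP (with p functions on hydrogen) in a conductor-like polarizable continuum model of acetonitrile and the energies are given in electronic energy, unless something else is named; a barrier is counted from the separated molecules; the geometries were optimised in that medium too. The calculation finds a 25.8 kcal/mol barrier in electronic energy above the separated molecules at ωB97M-V/def2-TZVP//B3LYP-D3(BJ)/ma-def2-SVP (with p functions on hydrogen) in a conductor-like polarizable continuum model of acetonitrile. The blind forecast of 31.0 kcal/mol for the barrier in electronic energy above the separated molecules at ωB97M-V/def2-TZVP//B3LYP-D3(BJ)/ma-def2-SVP (with p functions on hydrogen) in a conductor-like polarizable continuum model of acetonitrile lies 5.2 kcal/mol over the calculated value.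

Now the ladder of energies, starting from that bare electronic value. The next rung is a 25.3 kcal/mol barrier in electronic energy with zero-point energy above the separated molecules at ωB97M-V/def2-TZVP//B3LYP-D3(BJ)/ma-def2-SVP (with p functions on hydrogen) in a conductor-like polarizable continuum model of acetonitrile. The enthalpy of activation is the heat content of the saddle point minus that of the starting molecules. Here the computed value is a 25.7 kcal/mol barrier in enthalpy above the separated molecules at ωB97M-V/def2-TZVP//B3LYP-D3(BJ)/ma-def2-SVP (with p functions on hydrogen) in a conductor-like polarizable continuum model of acetonitrile. The harmonic treatment then brings a 37.1 kcal/mol barrier in free energy (harmonic, 1 atm) above the separated molecules at ωB97M-V/def2-TZVP//B3LYP-D3(BJ)/ma-def2-SVP (with p functions on hydrogen) in a conductor-like polarizable continuum model of acetonitrile. Treating the low modes after Grimme gives a 38.1 kcal/mol barrier in free energy (low modes after Grimme, 1 atm) above the separated molecules at ωB97M-V/def2-TZVP//B3LYP-D3(BJ)/ma-def2-SVP (with p functions on hydrogen) in a conductor-like polarizable continuum model of acetonitrile. The standard state is the remaining switch, and the harmonic treatment there arrives at a 35.2 kcal/mol barrier in free energy (harmonic, 1 M) above the separated molecules at ωB97M-V/def2-TZVP//B3LYP-D3(BJ)/ma-def2-SVP (with p functions on hydrogen) in a conductor-like polarizable continuum model of acetonitrile. The Grimme treatment at that standard state arrives at a 36.3 kcal/mol barrier in free energy (low modes after Grimme, 1 M) above the separated molecules at ωB97M-V/def2-TZVP//B3LYP-D3(BJ)/ma-def2-SVP (with p functions on hydrogen) in a conductor-like polarizable continuum model of acetonitrile.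

Next, the starting point of the count. The two partners can also begin as a complex, the minimum at the reactant end of the path. The saddle point then stands at a 30.7 kcal/mol barrier in electronic energy above the complex of the two partners at ωB97M-V/def2-TZVP//B3LYP-D3(BJ)/ma-def2-SVP (with p functions on hydrogen) in a conductor-like polarizable continuum model of acetonitrile. In enthalpy, the same zero gives a 29.1 kcal/mol barrier in enthalpy above the complex of the two partners at ωB97M-V/def2-TZVP//B3LYP-D3(BJ)/ma-def2-SVP (with p functions on hydrogen) in a conductor-like polarizable continuum model of acetonitrile. The harmonic free energy with the same zero comes to a 31.2 kcal/mol barrier in free energy (harmonic, 1 M) above the complex of the two partners at ωB97M-V/def2-TZVP//B3LYP-D3(BJ)/ma-def2-SVP (with p functions on hydrogen) in a conductor-like polarizable continuum model of acetonitrile.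

Where does the step lead? The path ends with a reaction energy of 0.5 kcal/mol in electronic energy between the minima at the two ends of the path at ωB97M-V/def2-TZVP//B3LYP-D3(BJ)/ma-def2-SVP (with p functions on hydrogen) in a conductor-like polarizable continuum model of acetonitrile. The same minima also carry a reaction energy of -2.7 kcal/mol in electronic energy between the minima at the two ends of the path at B3LYP-D3(BJ)/ma-def2-SVP (with p functions on hydrogen) in a conductor-like polarizable continuum model of acetonitrile. The two sides have a reaction energy of 3.9 kcal/mol in electronic energy between the separate, relaxed molecules of the two sides at ωB97M-V/def2-TZVP//B3LYP-D3(BJ)/ma-def2-SVP (with p functions on hydrogen) in a conductor-like polarizable continuum model of acetonitrile. The blind forecast of 12.0 kcal/mol for the reaction energy in electronic energy between the separate, relaxed molecules of the two sides at ωB97M-V/def2-TZVP//B3LYP-D3(BJ)/ma-def2-SVP (with p functions on hydrogen) in a conductor-like polarizable continuum model of acetonitrile lies 8.1 kcal/mol over the calculated value.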